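How high is the barrier of the step `CCOC(=O)[C@:1]1(CC)[CH2:5][C:3](=O)[O:6]1>>CCOC(=O)[C:1](CC)=[CH2:5].O=[C:3]=[O:6]`, and by how much does that number differ from one level of theory to another?

Two bonds have to break, C5-C3 and C1-O6, and no bond forms between atoms that are apart in the reactant. The reactant is a four-membered ring of C1, C5, C3 and O6, with the ester group and the ethyl group on C1 and a carbonyl oxygen on C3. In the same step C5-C1 rises to a double bond, and O6-C3 rises to a double bond. The atoms C3 and O6 leave with the carbonyl oxygen as `O=C=O`, and the rest remains as `[CH2:5]=[C:1](CC)C(=O)OCC`, which has C5 as its methylene end. As drawn, from left to right, this step is a loss of carbon dioxide from a beta-lactone ([2+2] cycloreversion to an alkene).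

Three questions are open. How high does the saddle point lie above the reactant at each level? Where do the two sides of the reaction lie relative to each other? And how far does each barrier stand from the barrier at the level of the geometry?

The saddle point and the minima on both sides were optimised at B3LYP-D3(BJ)/def2-SVP in the gas phase, and every other level here is a single point on those geometries. Barriers are counted from the reactant at its lowest located minimum; unless something else is named they are given in electronic energy, in the gas phase, at B3LYP-D3(BJ)/def2-SVP.

The count opens at the geometry's own level, where the calculation arrives at a 34.6 kcal/mol barrier in electronic energy above the reactant at its lowest located minimum at B3LYP-D3(BJ)/def2-SVP in the gas phase. The single point on the same basis set gives a 35.9 kcal/mol barrier in electronic energy above the reactant at its lowest located minimum at B3LYP/def2-SVP//B3LYP-D3(BJ)/def2-SVP in the gas phase. Moving to another basis set brings a 35.9 kcal/mol barrier in electronic energy above the reactant at its lowest located minimum at B3LYP/6-31G(d)//B3LYP-D3(BJ)/def2-SVP in the gas phase. Two further levels remain, each with a functional and a basis set of its own. One of them yields a 42.0 kcal/mol barrier in electronic energy above the reactant at its lowest located minimum at M06-2X/def2-TZVP//B3LYP-D3(BJ)/def2-SVP in the gas phase. The other yields a 39.4 kcal/mol barrier in electronic energy above the reactant at its lowest located minimum at ωB97X-D/6-311+G(d,p)//B3LYP-D3(BJ)/def2-SVP in the gas phase.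

Now the two sides of the reaction, taken in the same sequence. The geometry's own level has a reaction energy of -10.7 kcal/mol in electronic energy between the separate, relaxed molecules of the two sides at B3LYP-D3(BJ)/def2-SVP in the gas phase. The single point on the same basis set comes to a reaction energy of -14.8 kcal/mol in electronic energy between the separate, relaxed molecules of the two sides at B3LYP/def2-SVP//B3LYP-D3(BJ)/def2-SVP in the gas phase. With the other basis set the calculation has a reaction energy of -13.4 kcal/mol in electronic energy between the separate, relaxed molecules of the two sides at B3LYP/6-31G(d)//B3LYP-D3(BJ)/def2-SVP in the gas phase. The third single point gives a reaction energy of -11.5 kcal/mol in electronic energy between the separate, relaxed molecules of the two sides at M06-2X/def2-TZVP//B3LYP-D3(BJ)/def2-SVP in the gas phase. The fourth gives a reaction energy of -10.9 kcal/mol in electronic energy between the separate, relaxed molecules of the two sides at ωB97X-D/6-311+G(d,p)//B3LYP-D3(BJ)/def2-SVP in the gas phase.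

That leaves the distance of each barrier from the one at the geometry's own level, again in the same sequence. For the single point on the same basis set, going from B3LYP-D3(BJ)/def2-SVP to B3LYP/def2-SVP//B3LYP-D3(BJ)/def2-SVP, in electronic energy in the gas phase, raises the barrier, counted from the reactant at its lowest located minimum, by 1.3 kcal/mol. For the other basis set, going from B3LYP-D3(BJ)/def2-SVP to B3LYP/6-31G(d)//B3LYP-D3(BJ)/def2-SVP, in electronic energy in the gas phase, raises the barrier, counted from the reactant at its lowest located minimum, by 1.3 kcal/mol (this shift includes the effect of dropping the dispersion correction). The third single point stands as follows: going from B3LYP-D3(BJ)/def2-SVP to M06-2X/def2-TZVP//B3LYP-D3(BJ)/def2-SVP, in electronic energy in the gas phase, raises the barrier, counted from the reactant at its lowest located minimum, by 7.5 kcal/mol. For the fourth, going from B3LYP-D3(BJ)/def2-SVP to ωB97X-D/6-311+G(d,p)//B3LYP-D3(BJ)/def2-SVP, in electronic energy in the gas phase, raises the barrier, counted from the reactant at its lowest located minimum, by 4.9 kcal/mol.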